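The bonds that have to be made and broken are read from the reaction as drawn, with the reacting atoms labelled: `[F:1][C:4][F:9].CC(C)(c1ccc(Cl)cc1)[C:6]#[CH:2]>>CC(C)(c1ccc(Cl)cc1)[C:6]1=[CH:2][C@:4]1([F:1])[F:9]`. As drawn, from left to right, this step is an addition of a singlet carbene to an alkyne (a cyclopropene forms). Two bonds have to be made, C4-C2 and C4-C6, and no drawn bond has to be broken outright. The left side holds two neutral molecules. One is the carbene, in which C4 carries the two fluorine atoms F1 and F9 and is drawn with no further bond. The other is a terminal alkyne, in which C2 bears a hydrogen atom and is joined to C6 by a triple bond. The two ends of that triple bond are unlike: C6 has no hydrogen and is attached to a carbon that carries two methyl groups and a benzene ring. On that benzene ring, a chlorine atom stands para to the point of attachment. The right side holds one neutral molecule, a cyclopropene, whose three-membered ring consists of C2, C4 and C6. Both new bonds end at C4, which on the product side has four bonds, to F1, F9, C2 and C6. C2-C6 is drawn as a triple bond on the left and as a double bond on the right. Reaction energies are differences between the separate, relaxed molecules of the two sides; the comparison is of electronic energies in the gas phase; the geometries come from B3LYP-D3(BJ)/def2-SVP and stay the same at both levels. For this step the calculation gives a reaction energy of -58.4 kcal/mol at B3LYP-D3(BJ)/def2-SVP and of -49.9 kcal/mol at B3LYP-D3(BJ)/def2-TZVP; that is a shift of +8.5 kcal/mol. Within the class, over 239 counted steps, the median shift is +8.1 kcal/mol and eight of ten fall between +6.8 kcal/mol and +9.2 kcal/mol; among those counted, this step lies inside that span. On a further step of the class, the estimate of the reaction energy at B3LYP-D3(BJ)/def2-TZVP is the value at B3LYP-D3(BJ)/def2-SVP plus 8.1 kcal/mol; the margin is 1.3 kcal/mol, that span's farthest reach from its median; such a margin covers the move from one level to the other and says nothing of the error left at the second. This step by the rule: -58.4 kcal/mol plus 8.1 kcal/mol comes to -50.3 kcal/mol, against -49.9 kcal/mol at B3LYP-D3(BJ)/def2-TZVP; the difference, 0.4 kcal/mol, is inside the margin.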